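`Fc1cccc(/[CH:4]=[CH:6]/[CH2:2][B:9](F)F)c1`

Look at the three carbons of the chain. In the reactant, C2 is a methylene end and carries the boron atom B9 with its two fluorines. C4 carries the fluorinated benzene ring and is joined by a double bond to C6, which stands between C2 and C4 and bears one hydrogen. Here is the step as drawn: `Fc1cccc(/[CH:4]=[CH:6]/[CH2:2][B:9](F)F)c1>>Fc1cccc([C@@H:4]([B:9](F)F)[CH:6]=[CH2:2])c1`.

As drawn, from left to right, this step is a 1,3-borotropic shift of an allylboron compound.

What has to change in the drawing? B9-C4 forms and B9-C2 breaks. C2-C6 rises to a double bond, and C6-C4 drops to a single bond. In the product, then, C4 bears the boron, the ring and a hydrogen, and C2 is the end of a vinyl group.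

Where does the geometry come from? The saddle point and the minima on both sides were optimised at B3LYP-D3(BJ)/def2-SVP, and every other level you meet here is a single point on those geometries. Now the open questions. How high is the barrier? What does each single point give for this saddle point? And how far does each one stand from the barrier of the optimisation?

For the counting: barriers are counted from the reactant at its lowest located minimum; unless something else is named they are given in electronic energy, in the gas phase, at B3LYP-D3(BJ)/def2-SVP. For the step you have just read, the calculation finds a barrier above the reactant at its lowest located minimum, in electronic energy at B3LYP-D3(BJ)/def2-SVP in the gas phase that comes to 32.8 kcal/mol. Now the single points, one by one. The opening one gives a barrier above the reactant at its lowest located minimum, in electronic energy at B3LYP-D3(BJ)/def2-TZVP//B3LYP-D3(BJ)/def2-SVP in the gas phase that comes to 35.8 kcal/mol. With the next you read a barrier above the reactant at its lowest located minimum, in electronic energy at M06-2X/6-31G(d)//B3LYP-D3(BJ)/def2-SVP in the gas phase that comes to 29.0 kcal/mol. Then comes a barrier above the reactant at its lowest located minimum, in electronic energy at M06-2X/def2-TZVP//B3LYP-D3(BJ)/def2-SVP in the gas phase that comes to 30.5 kcal/mol. After that you have a barrier above the reactant at its lowest located minimum, in electronic energy at PBE0-D3(BJ)/def2-TZVP//B3LYP-D3(BJ)/def2-SVP in the gas phase that comes to 30.4 kcal/mol. The line closes with a barrier above the reactant at its lowest located minimum, in electronic energy at ωB97M-V/def2-TZVP//B3LYP-D3(BJ)/def2-SVP in the gas phase that comes to 32.0 kcal/mol.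

And what separates the two ends of the path? You start from a reaction energy of 6.6 kcal/mol between the reactant and the product, each at its lowest located minimum, in electronic energy at B3LYP-D3(BJ)/def2-SVP in the gas phase. The single points follow in the same order, and the opening one has a reaction energy of 6.8 kcal/mol between the reactant and the product, each at its lowest located minimum, in electronic energy at B3LYP-D3(BJ)/def2-TZVP//B3LYP-D3(BJ)/def2-SVP in the gas phase. Next stands a reaction energy of 5.8 kcal/mol between the reactant and the product, each at its lowest located minimum, in electronic energy at M06-2X/6-31G(d)//B3LYP-D3(BJ)/def2-SVP in the gas phase. Then you read a reaction energy of 6.1 kcal/mol between the reactant and the product, each at its lowest located minimum, in electronic energy at M06-2X/def2-TZVP//B3LYP-D3(BJ)/def2-SVP in the gas phase. After it comes a reaction energy of 7.1 kcal/mol between the reactant and the product, each at its lowest located minimum, in electronic energy at PBE0-D3(BJ)/def2-TZVP//B3LYP-D3(BJ)/def2-SVP in the gas phase. The closing entry is a reaction energy of 5.4 kcal/mol between the reactant and the product, each at its lowest located minimum, in electronic energy at ωB97M-V/def2-TZVP//B3LYP-D3(BJ)/def2-SVP in the gas phase.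

How far, then, does each barrier stand from the one at the level of the optimisation? Take the levels in the same order once more. Set against B3LYP-D3(BJ)/def2-SVP, B3LYP-D3(BJ)/def2-TZVP//B3LYP-D3(BJ)/def2-SVP raises the barrier, counted from the reactant at its lowest located minimum, by 3.0 kcal/mol, both in electronic energy in the gas phase. Next, set against B3LYP-D3(BJ)/def2-SVP, M06-2X/6-31G(d)//B3LYP-D3(BJ)/def2-SVP lowers the barrier, counted from the reactant at its lowest located minimum, by 3.8 kcal/mol, both in electronic energy in the gas phase. Then, set against B3LYP-D3(BJ)/def2-SVP, M06-2X/def2-TZVP//B3LYP-D3(BJ)/def2-SVP lowers the barrier, counted from the reactant at its lowest located minimum, by 2.3 kcal/mol, both in electronic energy in the gas phase. After that, set against B3LYP-D3(BJ)/def2-SVP, PBE0-D3(BJ)/def2-TZVP//B3LYP-D3(BJ)/def2-SVP lowers the barrier, counted from the reactant at its lowest located minimum, by 2.4 kcal/mol, both in electronic energy in the gas phase. Finally, set against B3LYP-D3(BJ)/def2-SVP, ωB97M-V/def2-TZVP//B3LYP-D3(BJ)/def2-SVP moves the barrier, counted from the reactant at its lowest located minimum, by 0.8 kcal/mol, which counts as about the same, both in electronic energy in the gas phase.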